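The question is what "the barrier" of the step `CC[N:5]=[N+:8]=[N-:9].c1cncc(C[C:7]#[CH:3])c1>>CC[n:5]1[n:8][n:9][c:7](Cc2cccnc2)[cH:3]1` means, and how high it is. N5 carries the ethyl group, and N8 stands between N5 and N9 in the azide chain. C3 bears the alkyne hydrogen, while C7 bears a methylene group joined to the pyridine ring. Two bonds form, N5-C3 and N9-C7, and the product has a five-membered ring.

The step drawn here, read from left to right, is a 1,3-dipolar cycloaddition of an azide to an alkyne.

The forecaster reasoned that the methylene spacer would insulate the triple bond from the pyridine ring. It reasoned that neither partner was activated, and it expected a large frontier-orbital gap. The forecaster expected a clear barrier above the separated molecules. The forecaster expected a strongly exothermic step, with the triple bond and the azide pi system traded for a triazole ring and two new sigma bonds.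

For the numbers, here the level is ωB97M-V/def2-TZVP//B3LYP-D3(BJ)/def2-SVP in the gas phase, energies are told in electronic energy and a barrier is measured from the separated molecules, save where something else is named. The calculation finds a barrier that comes to 19.6 kcal/mol in electronic energy above the separated molecules at ωB97M-V/def2-TZVP//B3LYP-D3(BJ)/def2-SVP in the gas phase. The blind forecast of 24.5 kcal/mol for the barrier in electronic energy above the separated molecules at ωB97M-V/def2-TZVP//B3LYP-D3(BJ)/def2-SVP in the gas phase proved 4.9 kcal/mol too high.

The kind of energy comes next. With zero-point energy included, the step shows a barrier that comes to 20.2 kcal/mol in electronic energy with zero-point energy above the separated molecules at ωB97M-V/def2-TZVP//B3LYP-D3(BJ)/def2-SVP in the gas phase. Enthalpy gives a barrier that comes to 19.9 kcal/mol in enthalpy above the separated molecules at ωB97M-V/def2-TZVP//B3LYP-D3(BJ)/def2-SVP in the gas phase.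

The free energy of activation is the difference in Gibbs free energy between the saddle point and the separated molecules at a stated temperature and standard state. The harmonic treatment yields a barrier that comes to 31.6 kcal/mol in free energy (harmonic, 1 atm) above the separated molecules at ωB97M-V/def2-TZVP//B3LYP-D3(BJ)/def2-SVP in the gas phase. The other standard state yields a barrier that comes to 29.7 kcal/mol in free energy (harmonic, 1 M) above the separated molecules at ωB97M-V/def2-TZVP//B3LYP-D3(BJ)/def2-SVP in the gas phase. A different treatment of the low modes brings a barrier that comes to 33.0 kcal/mol in free energy (low modes after Grimme, 1 atm) above the separated molecules at ωB97M-V/def2-TZVP//B3LYP-D3(BJ)/def2-SVP in the gas phase. At the other standard state, that treatment brings a barrier that comes to 31.1 kcal/mol in free energy (low modes after Grimme, 1 M) above the separated molecules at ωB97M-V/def2-TZVP//B3LYP-D3(BJ)/def2-SVP in the gas phase.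

The level of theory is the remaining question. With the saddle point and the minima on both sides kept as optimised at B3LYP-D3(BJ)/def2-SVP, the barrier in electronic energy above the separated molecules in the gas phase comes to 14.1 kcal/mol at B3LYP-D3(BJ)/def2-SVP, 13.1 kcal/mol at B3LYP-D3(BJ)/6-31G(d), 13.9 kcal/mol at PBE0-D3(BJ)/def2-SVP, 17.9 kcal/mol at ωB97X-D/def2-SVP and 19.6 kcal/mol at ωB97M-V/def2-TZVP. For the basis set, set against B3LYP-D3(BJ)/def2-SVP, B3LYP-D3(BJ)/6-31G(d)//B3LYP-D3(BJ)/def2-SVP moves the barrier, counted from the separated molecules, by 1.0 kcal/mol: the two values count as about the same; both barriers are in electronic energy in the gas phase. For the functional, set against B3LYP-D3(BJ)/def2-SVP, PBE0-D3(BJ)/def2-SVP//B3LYP-D3(BJ)/def2-SVP moves the barrier, counted from the separated molecules, by 0.2 kcal/mol: the two values count as about the same; both barriers are in electronic energy in the gas phase. In the same comparison, set against B3LYP-D3(BJ)/def2-SVP, ωB97X-D/def2-SVP//B3LYP-D3(BJ)/def2-SVP raises the barrier, counted from the separated molecules, by 3.8 kcal/mol; both barriers are in electronic energy in the gas phase.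

Last comes where the step leads. The step shows a reaction energy that comes to -70.9 kcal/mol in electronic energy between the minima at the two ends of the path at ωB97M-V/def2-TZVP//B3LYP-D3(BJ)/def2-SVP in the gas phase. The same path has a reaction energy that comes to -69.1 kcal/mol in electronic energy between the minima at the two ends of the path at B3LYP-D3(BJ)/def2-SVP in the gas phase. The two sides have a reaction energy that comes to -76.5 kcal/mol in electronic energy between the separate, relaxed molecules of the two sides at ωB97M-V/def2-TZVP//B3LYP-D3(BJ)/def2-SVP in the gas phase. The blind forecast of -61.0 kcal/mol for the reaction energy in electronic energy between the separate, relaxed molecules of the two sides at ωB97M-V/def2-TZVP//B3LYP-D3(BJ)/def2-SVP in the gas phase proved 15.5 kcal/mol too high.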